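`C[N+:5](=[CH2:1])[N-:3]C(=O)C(F)(F)F.COC[CH:2]=[CH2:4]>>COC[C@@H:2]1[CH2:1][N:5](C)[N:3](C(=O)C(F)(F)F)[CH2:4]1`

`C[N+:5](=[CH2:1])[N-:3]C(=O)C(F)(F)F.COC(=O)O[CH:2]=[CH2:4]>>COC(=O)O[C@@H:2]1[CH2:1][N:5](C)[N:3](C(=O)C(F)(F)F)[CH2:4]1`

The two reactions drawn here belong to one class: read from left to right, each is a 1,3-dipolar cycloaddition of an azomethine imine to an alkene.

The single change between the two drawings is the group on C2 of the alkene: a methoxymethyl group in the methoxymethyl member, a methoxycarbonyloxy group in the methoxycarbonyloxy member. In the methoxymethyl member, C2 is attached to the methylene carbon of the group, and the ether oxygen and its methyl lie beyond that carbon. In the methoxycarbonyloxy member, C2 is attached directly to an oxygen, and that oxygen leads to a carbonyl carbon bearing a methoxy group.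

The azomethine imine is the same molecule in both reactions. C1 is a methylene end doubly bonded to N5, N5 bears a methyl group and the formal positive charge, and N3, bonded to N5, bears the formal negative charge and a trifluoroacetyl group. The alkene carbons are C2 and C4, with C4 the unsubstituted methylene end.

In both members, C1-C2 forms and N3-C4 forms. C1-N5 drops to a single bond, and C2-C4 drops to a single bond. No link between two atoms is lost. C2 gains a bond, and the changed group sits directly on it.

Each product is a saturated five-membered ring with two adjacent nitrogens, a pyrazolidine. Its ring path runs C2, C1, N5, N3, C4, and every substituent stays on its atom.

The energies in both media rest on the geometries optimised in the gas phase; a gap is called only where it is larger than 1.0 kcal/mol; a barrier means, for both members, the height above the separated molecules; electronic energy and the level B3LYP-D3(BJ)/def2-SVP apply to every barrier here.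

The methoxymethyl member's barrier stands at 2.1 kcal/mol and the methoxycarbonyloxy member's at 4.8 kcal/mol in the gas phase: the two lie 2.7 kcal/mol apart, and the methoxymethyl member has the lower barrier.

In a conductor-like polarizable continuum model of acetonitrile one finds a barrier of 6.5 kcal/mol for the methoxymethyl member and of 8.6 kcal/mol for the methoxycarbonyloxy member, a gap of 2.1 kcal/mol with the methoxymethyl member as the lower.

With the change of medium the methoxymethyl member's barrier moves by +4.4 kcal/mol and the methoxycarbonyloxy member's by +3.8 kcal/mol; the methoxycarbonyloxy member's barrier less the methoxymethyl member's makes a gap of +2.7 kcal/mol before the change and of +2.1 kcal/mol after, a move of 0.6 kcal/mol.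

Over 66 counted pairs, made of 96 reactions of this class, a gap moves by 0.7 kcal/mol in the median where a barrier moves by 4.0 kcal/mol (sizes alone), and by 1.5 kcal/mol or less in eight pairs of ten; where the gap is called in the gas phase, in 42 pairs, the order holds in the conductor-like model of acetonitrile in 37, turns in none and is too close to call in 5; the count takes in this pair too.

When a further pair of the class is taken up, the estimate of the gap in the conductor-like model of acetonitrile is the gap in the gas phase, to within 1.5 kcal/mol in eight cases of ten; a single barrier is another matter: its median move, 4.0 kcal/mol, is at least twice the gap's, 0.7 kcal/mol; these numbers are on the change of medium alone, not on how true the continuum model is.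

This pair's gap moves by 0.6 kcal/mol, within the allowance of 1.5 kcal/mol; the pair's order holds: the methoxymethyl member has the lower barrier in the gas phase and in the conductor-like model of acetonitrile.

How often such an estimate holds was counted on some computed cases of the class; for further cases it may hold less often.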